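The bonds to be made and broken stand in the reaction `C1CC1[S@:1]([S:7][CH3:4])=[O:2]>>[CH2:4]=[S:7].C1CC1[S:1][OH:2]`: H4-O2 forms, and H4-C4 and S7-S1 break. The step drawn here, read from left to right, is a syn elimination of a thiosulfinate over five centres, giving a thiocarbonyl compound and a sulfenic acid. The five centres are S1, S7, C4, H4 and O2. The left side is one molecule, in which S7-S1 joins two sulfur atoms. S1 is the sulfinyl sulfur, drawn as a stereocentre, and it bears a cyclopropyl ring and a double bond to the oxygen O2. S7 bears a methyl group, whose carbon is C4 and one of whose three hydrogens is H4. The right side is two molecules. One is thioformaldehyde, a methylene end in which C4-S7 rises to a double bond. The other is the cyclopropyl sulfenic acid, in which O2 has a single bond to S1, carries the former H4 as its hydroxyl hydrogen, and S1 has no stereocentre mark.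

Everything here is at B3LYP-D3(BJ)/def2-SVP in the gas phase, the geometries and harmonic frequencies too; the class is one in which one molecule becomes two; the two reaction energies told here are taken between the separate, relaxed molecules of the two sides, as the product side's energy less the reactant side's. The electronic reaction energy of this step, 22.8 kcal/mol, becomes 20.1 kcal/mol with zero-point energy: the correction amounts to -2.7 kcal/mol. Zero-point energy is what vibrations hold even at absolute zero; one molecule ends as two, so some vibrations have turned into free motion, and the product side holds less zero-point energy. Leaving the class aside and counting all 8,144 computed steps in which one molecule becomes two, none larger than 24 non-hydrogen atoms, around a median of -3.8 kcal/mol, four in five of the corrections lie from -5.0 kcal/mol to -2.4 kcal/mol; without a class to go by, the estimate is the electronic reaction energy less 3.8 kcal/mol, give or take 1.4 kcal/mol. -2.5 kcal/mol is the median correction of 83 counted steps of this one class; four in five of them lie from -2.8 kcal/mol to -2.0 kcal/mol; the step told here stands inside that range. With the class known, take 2.5 kcal/mol off a further step's electronic reaction energy to get the one with zero-point energy, with a margin of 0.5 kcal/mol, as far as that range reaches from the median; neither margin says how accurate a reaction energy is at this level: each measures the spread of the correction. On this step the coarser rule gives 19.0 kcal/mol against 20.1 kcal/mol computed: 1.1 kcal/mol apart, inside the coarser rule's margin of 1.4 kcal/mol. Worked with the class's median, 22.8 kcal/mol less 2.5 kcal/mol comes to 20.3 kcal/mol, 0.2 kcal/mol from the computed 20.1 kcal/mol, inside the class's margin of 0.5 kcal/mol; on this step the class's rule is the closer of the two.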